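`CCC[CH2:4][OH:6].Brc1ccc([N:7]=[CH2:1])cc1>>CCC[CH:4]=[O:6].Brc1ccc([NH:7][CH3:1])cc1`

`CCC[CH2:4][OH:6].C1CC1[N:7]=[CH2:1]>>CCC[CH:4]=[O:6].C1CC1[NH:7][CH3:1]`

The two reactions shown share their class: either one, taken from left to right as drawn, is an uncatalysed transfer of two hydrogens from an alcohol to an imine.

One group is changed between the two structures: the 4-bromophenyl member carries a 4-bromophenyl group on N7, and the cyclopropyl member carries a cyclopropyl group there. On the left-hand side of each reaction stand two molecules: the alcohol, with its hydroxyl oxygen O6 on C4, and an imine, with N7 double-bonded to the methylene carbon C1. On the right-hand side stand the aldehyde and a secondary amine, in which C1 is a methyl group on N7. In both members, the right-hand side has two bonds that the left-hand side lacks, H4-C1 and H6-N7, and two bonds are gone, H4-C4 and O6-H6. C4-O6 rises to a double bond, and C1-N7 drops to a single bond. The changed group sits directly on N7, an atom whose bonds change, on both sides of the reaction: on the imine nitrogen at the left and on the amine nitrogen at the right. In the 4-bromophenyl group, the bromine stands on the ring carbon opposite the one bonded to that nitrogen.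

A reaction energy is, for both members, the difference between the separate, relaxed molecules of the two sides, left-hand side subtracted from right-hand side; in the solvent model no structure is relaxed again: reactants and products stand as optimised in the gas phase; lower means further towards the negative; at 1.0 kcal/mol or less apart, two reaction energies are too close to call; the level B3LYP-D3(BJ)/def2-SVP and electronic energy are common to the four reaction energies.

The reaction energies in the gas phase are -15.3 kcal/mol (the 4-bromophenyl member) and -9.2 kcal/mol (the cyclopropyl member): the 4-bromophenyl member is lower in reaction energy by 6.1 kcal/mol.

The 4-bromophenyl member has a reaction energy of -15.7 kcal/mol in a conductor-like polarizable continuum model of toluene, the cyclopropyl member one of -8.9 kcal/mol: a difference of 6.8 kcal/mol, and the 4-bromophenyl member lies lower.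

The cyclopropyl member's reaction energy less the 4-bromophenyl member's equals the energy of an exchange on paper, in which the cyclopropyl member's reaction runs forwards and the 4-bromophenyl member's backwards.

Between the gas phase and the conductor-like model of toluene the shifts in reaction energy are -0.4 kcal/mol for the 4-bromophenyl member, +0.3 kcal/mol for the cyclopropyl member; with its sign, the difference is +6.1 kcal/mol before and +6.8 kcal/mol after the change, 0.7 kcal/mol apart.

Within the class (136 counted pairs from 126 reactions), a reaction energy shifts by 0.3 kcal/mol in the median, a difference by 0.3 kcal/mol (sizes only); eight in ten differences change by 0.5 kcal/mol at most; ranking is possible in the gas phase for 93 pairs: in the conductor-like model of toluene the ranking comes out the same in 93, opposite in none, too close to call in none; the pairs counted for the class include this pair.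

Looking ahead to the next pair of this class, carry the difference in the gas phase over unchanged; eight times out of ten the difference in the conductor-like model of toluene lies within 0.5 kcal/mol of that; in 93 of the 93 ranked pairs the lower member stays the same; here the difference is no steadier than a single reaction energy, whose median shift is 0.3 kcal/mol against 0.3 kcal/mol; the 0.5 kcal/mol reflects how the differences scatter, not how accurate the continuum model is.

This pair's own difference changes by 0.7 kcal/mol between the two settings, outside the rule's 0.5 kcal/mol; the ranking is the same both times: the 4-bromophenyl member lies lower in the gas phase and in the conductor-like model of toluene.

How often such an estimate holds was counted on some computed cases of the class; for further cases it may hold less often.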